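`o1[cH:6][cH:7][cH:3][cH:2]1.O=C/[CH:4]=[CH:8]/Cl`

Two new bonds have to be made: C6-C4 forms, and C2-C8 forms. That is my starting point. I write out the molecules. The furan is `o1[cH:6][cH:7][cH:3][cH:2]1`. Its partner is `O=C/[CH:4]=[CH:8]/Cl`, an aldehyde with a chlorine on C8. The product is `O=C[C@@H:4]1[C@@H:6]2O[C@@H:2]([CH:3]=[CH:7]2)[C@H:8]1Cl`.

I go through the remaining bonds one at a time. C4-C8 drops to a single bond. C6-C7 drops to a single bond. C3-C2 drops to a single bond. C7-C3 rises to a double bond. Nothing is broken outright. C6 and C2 both keep their bond to the ring oxygen, so that oxygen ends up as a bridge in the product.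

At the saddle point the reacting atoms form a ring of six atoms. Its shape is exo, and the aldehyde's carbonyl group is s-cis to the reacting C4-C8 double bond. The saddle point and the minima on both sides of it were optimised at B3LYP-D3(BJ)/def2-SVP. Each other level is a single point on those structures.

Now my questions. How high is the barrier? How does the answer depend on the level I name? What does the dispersion term do to it?

I fix the convention: energies are given in electronic energy at B3LYP-D3(BJ)/def2-SVP in the gas phase, unless something else is named, and a barrier is counted from the separated molecules.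

I start with the dispersion term. I find that at B3LYP-D3(BJ)/def2-SVP, in electronic energy, the D3(BJ) dispersion term lowers the barrier, counted from the separated molecules, by 8.6 kcal/mol.

Next I keep the dispersion term and swap the basis set. Here, in electronic energy in the gas phase, the change from B3LYP-D3(BJ)/def2-SVP to B3LYP-D3(BJ)/6-31G(d)//B3LYP-D3(BJ)/def2-SVP lowers the barrier, counted from the separated molecules, by 1.2 kcal/mol.

Then the next level in line. The calculation says that in electronic energy in the gas phase, the change from B3LYP-D3(BJ)/def2-SVP to PBE0-D3(BJ)/def2-TZVP//B3LYP-D3(BJ)/def2-SVP moves the barrier, counted from the separated molecules, by 0.3 kcal/mol, which counts as about the same.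

Two levels remain. For one of them, in electronic energy in the gas phase, the change from B3LYP-D3(BJ)/def2-SVP to ωB97M-V/def2-TZVP//B3LYP-D3(BJ)/def2-SVP raises the barrier, counted from the separated molecules, by 3.9 kcal/mol. For the other, in electronic energy in the gas phase, the change from B3LYP-D3(BJ)/def2-SVP to ωB97X-D/6-311+G(d,p)//B3LYP-D3(BJ)/def2-SVP raises the barrier, counted from the separated molecules, by 3.8 kcal/mol.

Those were the shifts. I still want the barriers themselves, each tied to its own level. Computed that way, keeping the structures of the saddle point and of the minima on both sides as B3LYP-D3(BJ)/def2-SVP gave them, the barrier in electronic energy above the separated molecules in the gas phase is 16.4 kcal/mol at B3LYP-D3(BJ)/def2-SVP, 25.1 kcal/mol at B3LYP/def2-SVP, 15.2 kcal/mol at B3LYP-D3(BJ)/6-31G(d), 16.1 kcal/mol at PBE0-D3(BJ)/def2-TZVP, 20.3 kcal/mol at ωB97M-V/def2-TZVP and 20.3 kcal/mol at ωB97X-D/6-311+G(d,p).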